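Notes on this closure, structures first. On the left of `O=[N+]([O-])c1cccc([C:6]#[N+:9][N-:7][C:8](C2CC2)=[O:3])c1>>O=[N+]([O-])c1cccc(-[c:6]2[o:3][c:8](C3CC3)[n:7][n:9]2)c1`, C6 carries a phenyl ring with a nitro group meta to it, and C8 carries a cyclopropyl group and O3. Two nitrogens lie between those carbons. C6 is triple-bonded to N9, which has a formal plus charge; N9 is joined to N7, which has a formal minus charge; and N7 is joined to C8. O3 is double-bonded to C8. The chain runs C6, N9, N7, C8, O3, so joining its two ends closes a ring. The new ring on the right has five members: one oxygen, two nitrogens and two carbons. The one new bond is C6-O3. C8-O3 drops to a single bond and N7-C8 rises to a double bond. C6-N9, triple on the left, is a ring bond on the right. The formal charges on N9 and N7 are gone on the right.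

The step drawn here, read from left to right, is a ring closure of an N-acyl nitrile imine to a 1,3,4-oxadiazole.

The drawing stops at the two ends of the step. The saddle point and the minima on both sides were optimised at B3LYP-D3(BJ)/def2-SVP, in the gas phase, and every other level here is a single point on those geometries. Two questions are open. How high is the barrier at the geometry's own level? How far does that number differ at the other levels?

Convention for these notes: unless something else is named, an energy here is an electronic energy at B3LYP-D3(BJ)/def2-SVP in the gas phase and a barrier is counted from the reactant at its lowest located minimum.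

Shifts first, each taken from the geometry's own level. Basis set to begin with: going from B3LYP-D3(BJ)/def2-SVP to B3LYP-D3(BJ)/6-31G(d)//B3LYP-D3(BJ)/def2-SVP, in electronic energy in the gas phase, lowers the barrier, counted from the reactant at its lowest located minimum, by 1.7 kcal/mol. Now the other basis set: going from B3LYP-D3(BJ)/def2-SVP to B3LYP-D3(BJ)/def2-TZVP//B3LYP-D3(BJ)/def2-SVP, in electronic energy in the gas phase, moves the barrier, counted from the reactant at its lowest located minimum, by 0.1 kcal/mol: the two values count as about the same. Next, a change of functional and basis set at once: going from B3LYP-D3(BJ)/def2-SVP to PBE0-D3(BJ)/def2-TZVP//B3LYP-D3(BJ)/def2-SVP, in electronic energy in the gas phase, moves the barrier, counted from the reactant at its lowest located minimum, by 0.1 kcal/mol: the two values count as about the same. Then a change of functional alone: going from B3LYP-D3(BJ)/def2-SVP to ωB97X-D/def2-SVP//B3LYP-D3(BJ)/def2-SVP, in electronic energy in the gas phase, moves the barrier, counted from the reactant at its lowest located minimum, by 0.4 kcal/mol: the two values count as about the same. Finally, going from B3LYP-D3(BJ)/def2-SVP to M06-2X/6-311+G(d,p)//B3LYP-D3(BJ)/def2-SVP, in electronic energy in the gas phase, raises the barrier, counted from the reactant at its lowest located minimum, by 1.4 kcal/mol.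

Now the barriers themselves, in that same sequence. The geometry's own level opens with a 6.9 kcal/mol barrier in electronic energy above the reactant at its lowest located minimum at B3LYP-D3(BJ)/def2-SVP in the gas phase. For the two basis-set changes, the calculation has a 5.2 kcal/mol barrier in electronic energy above the reactant at its lowest located minimum at B3LYP-D3(BJ)/6-31G(d)//B3LYP-D3(BJ)/def2-SVP in the gas phase and a 7.0 kcal/mol barrier in electronic energy above the reactant at its lowest located minimum at B3LYP-D3(BJ)/def2-TZVP//B3LYP-D3(BJ)/def2-SVP in the gas phase. The next two entries are a 7.0 kcal/mol barrier in electronic energy above the reactant at its lowest located minimum at PBE0-D3(BJ)/def2-TZVP//B3LYP-D3(BJ)/def2-SVP in the gas phase and a 7.3 kcal/mol barrier in electronic energy above the reactant at its lowest located minimum at ωB97X-D/def2-SVP//B3LYP-D3(BJ)/def2-SVP in the gas phase. Closing the sequence stands an 8.3 kcal/mol barrier in electronic energy above the reactant at its lowest located minimum at M06-2X/6-311+G(d,p)//B3LYP-D3(BJ)/def2-SVP in the gas phase.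

What about the product end of the step? The geometry's own level has a -32.0 kcal/mol reaction energy in electronic energy between the reactant and the product, each at its lowest located minimum at B3LYP-D3(BJ)/def2-SVP in the gas phase. The two basis-set changes come to a -35.5 kcal/mol reaction energy in electronic energy between the reactant and the product, each at its lowest located minimum at B3LYP-D3(BJ)/6-31G(d)//B3LYP-D3(BJ)/def2-SVP in the gas phase and a -31.3 kcal/mol reaction energy in electronic energy between the reactant and the product, each at its lowest located minimum at B3LYP-D3(BJ)/def2-TZVP//B3LYP-D3(BJ)/def2-SVP in the gas phase. Next stand a -37.2 kcal/mol reaction energy in electronic energy between the reactant and the product, each at its lowest located minimum at PBE0-D3(BJ)/def2-TZVP//B3LYP-D3(BJ)/def2-SVP in the gas phase and a -38.3 kcal/mol reaction energy in electronic energy between the reactant and the product, each at its lowest located minimum at ωB97X-D/def2-SVP//B3LYP-D3(BJ)/def2-SVP in the gas phase. The sequence closes with a -38.1 kcal/mol reaction energy in electronic energy between the reactant and the product, each at its lowest located minimum at M06-2X/6-311+G(d,p)//B3LYP-D3(BJ)/def2-SVP in the gas phase.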